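In `N#Cc1ccc(/[N:7]=[CH:8]/[CH:5]=[N+:9]=[N-:6])cc1>>N#Cc1ccc(-[n:7]2[cH:8][cH:5][n:9][n:6]2)cc1`, the groups at the reacting atoms can be read directly from the drawing: N7, the imine nitrogen, bears a benzene ring that carries a cyano group para to it, and N6 is the terminal nitrogen of a diazo group. As drawn, from left to right, this step is a ring closure of an alpha-diazoimine to a 1,2,3-triazole. The reactant, `N#Cc1ccc(/[N:7]=[CH:8]/[CH:5]=[N+:9]=[N-:6])cc1`, is an open chain of five atoms in the order N7, C8, C5, N9, N6, with the benzene ring at one end and N6 at the other. N7 is double-bonded to C8, and C8 is joined by a single bond to C5, which holds the diazo group. C8 and C5 each carry one hydrogen and no other substituent. Within the diazo group, N9 bears a formal positive charge and N6 a formal negative charge. The product, `N#Cc1ccc(-[n:7]2[cH:8][cH:5][n:9][n:6]2)cc1`, is a five-membered ring of N7, C8, C5, N9 and N6, drawn with no formal charges. The one new bond is N7-N6, between the imine nitrogen and the terminal diazo nitrogen, and it closes the ring. No bond is lost outright. N7-C8 and C5-N9 each drop to a single bond, and C8-C5 rises to a double bond. A reaction energy is the difference between the minima at the two ends of the path; electronic energies in the gas phase are used throughout; both levels are run on one set of geometries, from B3LYP-D3(BJ)/def2-SVP. For this step the calculation gives a reaction energy of -16.2 kcal/mol at B3LYP-D3(BJ)/def2-SVP and of -20.9 kcal/mol at ωB97M-V/def2-TZVP, a shift of -4.7 kcal/mol. Among the 38 steps counted for this class, the median shift is -5.1 kcal/mol and eight of ten fall between -5.4 kcal/mol and -4.7 kcal/mol; this step, one of those counted, lies at the upper end of that span. For a further step of this class, the reaction energy at ωB97M-V/def2-TZVP is estimated as the one at B3LYP-D3(BJ)/def2-SVP less 5.1 kcal/mol, give or take 0.4 kcal/mol, as far as that span reaches from the median; what the margin covers is the shift's spread among the counted steps, not the error of either level. On this step: -16.2 kcal/mol less 5.1 kcal/mol gives -21.3 kcal/mol; at ωB97M-V/def2-TZVP the calculation gives -20.9 kcal/mol; the difference, 0.4 kcal/mol, is inside the margin.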